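Look first at what sits on the reacting atoms. In `Fc1ccc([C:3]#[N+:2][O-:1])cc1` C3 carries the fluorophenyl ring and is bonded to N2, and N2 is bonded to O1. In `CC[C:4]#[CH:5]` the triple bond runs between C4, which carries the ethyl group, and C5, which carries a hydrogen. What has to happen to join them? Trace the labels into `CC[c:4]1[o:1][n:2][c:3](-c2ccc(F)cc2)[cH:5]1`: C3-C5 forms, O1-C4 forms, and a five-membered ring closes with O1, N2, C3, C5 and C4 in it. The step drawn here, read from left to right, is a 1,3-dipolar cycloaddition of a nitrile oxide to an alkyne.

What would you guess before any calculation? The forecaster judged the terminal alkyne an unactivated partner and expected a barrier above that of an activated alkyne. The forecaster expected the fluorophenyl ring to spread the charge of the dipole and to raise the barrier. The forecaster expected the ethyl group on C4 to help the main orbital interaction through weak donation. For the reaction energy, the forecaster reasoned that two strong new bonds and an aromatic ring should outweigh the lost pi bonding. That should leave the step downhill.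

How high is the barrier? You need a convention first: unless something else is named, an energy here is an electronic energy at ωB97M-V/def2-TZVP on geometries from B3LYP-D3(BJ)/def2-SVP in the gas phase and a barrier is counted from the separated molecules. The calculation gives a 14.4 kcal/mol barrier at ωB97M-V/def2-TZVP//B3LYP-D3(BJ)/def2-SVP in the gas phase, in electronic energy, above the separated molecules. The blind forecast of 14.0 kcal/mol for the barrier in electronic energy above the separated molecules at ωB97M-V/def2-TZVP//B3LYP-D3(BJ)/def2-SVP in the gas phase turned out 0.4 kcal/mol too low, which counts as a hit.

Now walk through the kinds of energy, starting from that bare electronic value. Add zero-point energy and you have a 14.7 kcal/mol barrier at ωB97M-V/def2-TZVP//B3LYP-D3(BJ)/def2-SVP in the gas phase, in electronic energy with zero-point energy, above the separated molecules. Enthalpy brings a 14.5 kcal/mol barrier at ωB97M-V/def2-TZVP//B3LYP-D3(BJ)/def2-SVP in the gas phase, in enthalpy, above the separated molecules. The free energy of activation is the free-energy gap between the saddle point and the starting state, at a given temperature and standard state. Harmonic modes throughout give a 26.1 kcal/mol barrier at ωB97M-V/def2-TZVP//B3LYP-D3(BJ)/def2-SVP in the gas phase, in free energy (harmonic, 1 atm), above the separated molecules. What about the low modes? Treated after Grimme, they give a 27.1 kcal/mol barrier at ωB97M-V/def2-TZVP//B3LYP-D3(BJ)/def2-SVP in the gas phase, in free energy (low modes after Grimme, 1 atm), above the separated molecules. And the standard state? Switch it and you land on a 25.2 kcal/mol barrier at ωB97M-V/def2-TZVP//B3LYP-D3(BJ)/def2-SVP in the gas phase, in free energy (low modes after Grimme, 1 M), above the separated molecules.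

From where do you count? All of these start at the separated molecules. The two partners also form a complex, a minimum at the reactant end of the path. Start there and the calculation has an 18.5 kcal/mol barrier at ωB97M-V/def2-TZVP//B3LYP-D3(BJ)/def2-SVP in the gas phase, in electronic energy, above the complex of the two partners. In free energy, that same complex gives a 20.0 kcal/mol barrier at ωB97M-V/def2-TZVP//B3LYP-D3(BJ)/def2-SVP in the gas phase, in free energy (low modes after Grimme, 1 M), above the complex of the two partners.

Where does the step lead? The path ends with a -82.0 kcal/mol reaction energy at ωB97M-V/def2-TZVP//B3LYP-D3(BJ)/def2-SVP in the gas phase, in electronic energy, between the minima at the two ends of the path. The same two minima give a -76.8 kcal/mol reaction energy at B3LYP-D3(BJ)/def2-SVP in the gas phase, in electronic energy, between the minima at the two ends of the path. The separated species give a -86.1 kcal/mol reaction energy at ωB97M-V/def2-TZVP//B3LYP-D3(BJ)/def2-SVP in the gas phase, in electronic energy, between the separate, relaxed molecules of the two sides. The blind forecast of -66.0 kcal/mol for the reaction energy in electronic energy between the separate, relaxed molecules of the two sides at ωB97M-V/def2-TZVP//B3LYP-D3(BJ)/def2-SVP in the gas phase turned out 20.1 kcal/mol too high.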